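In `C[C:5]1=[C:9](c2ccc(Br)cc2)[CH2:7]C[CH2:6]1>>C[C:5]1=[CH:6]C[CH:7]=[C:9]1c1ccc(Br)cc1.[H][H]` the bonds that have to change can be named at once: H7-C7 breaks, C6-H6 breaks, and H7-H6 forms. The two hydrogens leave C7 and C6, ring atoms with one unlabelled methylene between them. The drawing asks for a change in the carbon framework too: C7-C9 rises to a double bond, C5-C6 rises to a double bond, and C9-C5 drops to a single bond. C5 carries the methyl group and C9 the bromophenyl ring. As drawn, from left to right, this step is a loss of dihydrogen from a five-membered ring (a 1,4-elimination across the ring).

A careful reader stops here and asks what has to be known. How high is the saddle point of this step? And when somebody quotes "the barrier", which quantity is meant: is there one height, or several, each correct for its own kind of energy? Every height needs its terms fixed. Throughout, the level is ωB97M-V/def2-TZVP//B3LYP-D3(BJ)/def2-SVP in the gas phase, the energies are given in electronic energy and a barrier is counted from the reactant at its lowest located minimum, unless something else is named. The saddle point carries a barrier of 64.6 kcal/mol at ωB97M-V/def2-TZVP//B3LYP-D3(BJ)/def2-SVP in the gas phase, in electronic energy, above the reactant at its lowest located minimum.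

What does that figure leave out? The vibrations of the molecule, even at their zero point. Once they are counted, the step has a barrier of 59.5 kcal/mol at ωB97M-V/def2-TZVP//B3LYP-D3(BJ)/def2-SVP in the gas phase, in electronic energy with zero-point energy, above the reactant at its lowest located minimum. Seen as a shift, the barrier, counted from the reactant at its lowest located minimum, falls by 5.1 kcal/mol when electronic energy with zero-point energy takes the place of electronic energy at B3LYP-D3(BJ)/def2-SVP in the gas phase.

The next thing to ask about is heat. The enthalpy of activation is the enthalpy of the saddle point minus that of the reactant, with zero-point and thermal energy counted in. The calculation finds a barrier of 59.2 kcal/mol at ωB97M-V/def2-TZVP//B3LYP-D3(BJ)/def2-SVP in the gas phase, in enthalpy, above the reactant at its lowest located minimum. Seen as a shift, the barrier, counted from the reactant at its lowest located minimum, falls by 5.4 kcal/mol when enthalpy takes the place of electronic energy at B3LYP-D3(BJ)/def2-SVP in the gas phase.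

What of the free energy? Here the step has a barrier of 59.9 kcal/mol at ωB97M-V/def2-TZVP//B3LYP-D3(BJ)/def2-SVP in the gas phase, in free energy (harmonic, 1 atm), above the reactant at its lowest located minimum. Counted as a change, the barrier, counted from the reactant at its lowest located minimum, falls by 4.7 kcal/mol when free energy (harmonic, 1 atm) takes the place of electronic energy at B3LYP-D3(BJ)/def2-SVP in the gas phase.

A sceptic still has two settings to test. Does the treatment of the low modes touch this value? The step comes out with a barrier of 59.9 kcal/mol at ωB97M-V/def2-TZVP//B3LYP-D3(BJ)/def2-SVP in the gas phase, in free energy (low modes after Grimme, 1 atm), above the reactant at its lowest located minimum. And does the standard state touch it? For the harmonic treatment the answer is a barrier of 59.9 kcal/mol at ωB97M-V/def2-TZVP//B3LYP-D3(BJ)/def2-SVP in the gas phase, in free energy (harmonic, 1 M), above the reactant at its lowest located minimum. For the Grimme treatment the answer is a barrier of 59.9 kcal/mol at ωB97M-V/def2-TZVP//B3LYP-D3(BJ)/def2-SVP in the gas phase, in free energy (low modes after Grimme, 1 M), above the reactant at its lowest located minimum.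

Where does the path end? At its far side stand `CC1=CCC=C1c1ccc(Br)cc1` and `[H][H]`. What remains to be known is how those products lie against the reactant, and two levels speak to that. The step has a 32.1 kcal/mol reaction energy at B3LYP-D3(BJ)/def2-SVP in the gas phase, in electronic energy, between the minima at the two ends of the path. The step shows a 32.0 kcal/mol reaction energy at ωB97M-V/def2-TZVP//B3LYP-D3(BJ)/def2-SVP in the gas phase, in electronic energy, between the minima at the two ends of the path.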